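In `CC(C)[CH2:1][C@@H:5](C)[N+:8](C)(C)[O-:3]>>CC(C)/[CH:1]=[CH:5]\C.C[N:8](C)[OH:3]`, H1-O3 forms. H1-C1 breaks. C5-N8 breaks as well. The step drawn here, read from left to right, is a Cope elimination. The reactant is one neutral molecule, an amine oxide: N8 carries a formal positive charge, O3 a formal negative charge, and N8 bears two methyl groups besides O3 and C5. C5 is a stereocentre with one hydrogen, one methyl group, C1 and N8 on it. C1 is a methylene carbon; H1 is one of its two hydrogens, and beyond C5 its neighbour is the methine carbon of an isopropyl group. H1 passes from C1 to O3. N8 departs from C5 and takes O3 with it, which gives a hydroxylamine with both methyl groups on N8, a hydroxyl group at O3 and no formal charges. C1-C5 rises to a double bond in the alkene, which has the isopropyl group on C1 and the methyl group on C5, drawn cis to each other. No structure was relaxed in a solvent model: each such model acts on the gas-phase geometries as they are; one level serves throughout, B3LYP-D3(BJ)/def2-SVP, and the energies are electronic; the zero of every barrier is the reactant at its lowest located minimum. This step's barrier stands at 23.3 kcal/mol in a conductor-like polarizable continuum model of acetonitrile and at 21.8 kcal/mol in the SMD (solvation model based on density) continuum model of acetonitrile; the shift with the change of model is -1.5 kcal/mol. In the class as counted, 64 steps, a median shift of -1.2 kcal/mol is found, and a span of -1.6 kcal/mol to -0.8 kcal/mol for eight of ten; this step belongs to those counted and lies within that span. With a further step of the class in view, the class's rule gives that step's barrier in the SMD model of acetonitrile as the one in the conductor-like model of acetonitrile less 1.2 kcal/mol; the margin on that is 0.4 kcal/mol, the span's greatest distance from the median; what the margin covers is the shift's spread among the counted steps, not a model's error. This step's barrier by the rule is 23.3 kcal/mol less 1.2 kcal/mol, which is 22.1 kcal/mol; the barrier computed in the SMD model of acetonitrile is 21.8 kcal/mol, so that 0.3 kcal/mol lies between the two, inside the margin; with nothing taken off the gap would be 1.5 kcal/mol. On the same geometries the more reliable ωB97M-V/def2-TZVP puts this step's gas-phase barrier 10.1 kcal/mol higher than B3LYP-D3(BJ)/def2-SVP does.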